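On seeing `C[Si](C)(C)CC[S:4]C.N#C[CH2:2][Br:8]>>C[Si](C)(C)CC[S@+:4](C)[CH2:2]C#N.[Br-:8]` the forecaster reasoned that two neutral molecules would end as a charged pair. The step drawn here, read from left to right, is a bimolecular alkylation of a sulfide by an alkyl halide to a sulfonium salt. Partner A is `C[S:4]CC[Si](C)(C)C`, which bears S4, and partner B is `N#C[CH2:2][Br:8]`, which bears C2 and Br8. In partner A, S4 carries a methyl group and a two-carbon chain that ends in a trimethylsilyl group. In partner B, C2 is a methylene carbon bonded to a cyano group and to Br8. The new bond S4-C2 forms, C2-Br8 breaks, and Br8 leaves as bromide.

The forecaster reasoned that the cyano group next to C2 would draw electron density away from that carbon. It thought that the pi system of this group might also interact with the partial bonds at the transition state and lower the barrier. Bromide was expected to be a good leaving group with a weak bond to carbon. The forecaster judged that sulfur would be a soft nucleophile of moderate strength. It reasoned that the silyl group two carbons away from sulfur would have only a mild influence on S4. The methyl group and the chain should leave the sulfur open to approach. The forecaster expected that making a charged pair from neutral molecules would cost energy, and that the activated carbon would offset part of that cost. The surrounding medium should stabilise the transition state relative to the neutral encounter complex. From these points the forecaster guessed a value for the barrier. It pictured the bond to bromine stretched from its resting length. It expected S4-C2 to be still long compared with the finished bond in the product. It guessed that the two partial bonds would have equal lengths at the transition state. The good leaving group should keep the transition state from being pushed toward the product. The forecaster concluded that the transition state would be central.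

From here on the account belongs to the calculation. For all that comes below, what follows is free energy (low modes after Grimme, 1 M) at ωB97M-V/def2-TZVP on geometries from B3LYP-D3(BJ)/ma-def2-SVP (with p functions on hydrogen) in a conductor-like polarizable continuum model of acetonitrile wherever nothing else is named, with each barrier counted from the complex of the two partners; the geometries were optimised in that medium too. The frontier orbitals of the two partners come next. Partner A has the HOMO of partner A at -6.2 eV at B3LYP-D3(BJ)/ma-def2-SVP (with p functions on hydrogen) and the LUMO of partner A at -0.1 eV at B3LYP-D3(BJ)/ma-def2-SVP (with p functions on hydrogen). Partner B has the HOMO of partner B at -8.3 eV at B3LYP-D3(BJ)/ma-def2-SVP (with p functions on hydrogen) and the LUMO of partner B at -1.8 eV at B3LYP-D3(BJ)/ma-def2-SVP (with p functions on hydrogen). The gap from the HOMO of partner A to the LUMO of partner B at B3LYP-D3(BJ)/ma-def2-SVP (with p functions on hydrogen), 4.4 eV, is smaller than the gap from the HOMO of partner B to the LUMO of partner A at B3LYP-D3(BJ)/ma-def2-SVP (with p functions on hydrogen), 8.1 eV.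

The geometry of the saddle point is the next question. The reacting atoms stand with an angle S4-C2-Br8 of 172° at the transition state. For the bond from sulfur, the optimised structures give S4-C2 at 1.83 Å at the product end of the path and S4-C2 at 2.49 Å at the transition state. The forecast of 2.45 Å for S4-C2 is 0.04 Å shorter than the calculated value and counts as a hit. On the bromine side the path opens with C2-Br8 at 1.98 Å at the reactant end of the path, and the saddle point has C2-Br8 at 2.49 Å at the transition state. The forecast of 2.45 Å for C2-Br8 is 0.04 Å shorter than the calculated value and counts as a hit.

How far have the two bonds come? The charges are IAO charges and the bond orders are of Wiberg's kind, in the IAO basis, at B3LYP-D3(BJ)/ma-def2-SVP (with p functions on hydrogen). The saddle point carries a bond order of 0.38 for S4-C2 at the transition state and a bond order of 0.45 for C2-Br8. S4-C2 has made 39% of its change in bond order, and C2-Br8 has made 54% of its change in bond order. On average the two forming and breaking bonds stand at 47% of their change in bond order. The computed structure also has a synchronicity of 0.84 at the transition state. The blind forecast that the transition state would be central holds: the saddle point is central.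

The charges on the three reacting atoms can be followed along the same path. Sulfur goes with 0.03 e on S4 at the reactant end of the path and then 0.32 e on S4 at the transition state. The central carbon goes with -0.30 e on C2 at the reactant end of the path and then -0.23 e on C2 at the transition state. Bromine goes with -0.05 e on Br8 at the reactant end of the path and then -0.54 e on Br8 at the transition state.

The energy of the saddle point can now be divided between the two partners and their contact. The electronic distortion energy of partner B at B3LYP-D3(BJ)/ma-def2-SVP (with p functions on hydrogen) in a conductor-like polarizable continuum model of acetonitrile, 23.8 kcal/mol, is larger than that of partner A, 0.3 kcal/mol. The 0.3 kcal/mol of electronic energy to distort partner A, the 23.8 kcal/mol of electronic energy to distort partner B and the electronic interaction energy of -16.1 kcal/mol between them add up to the barrier of 8.0 kcal/mol in electronic energy above the separated molecules at B3LYP-D3(BJ)/ma-def2-SVP (with p functions on hydrogen) in a conductor-like polarizable continuum model of acetonitrile.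

There remains the step as a whole. The path has a single stage. Its two ends are separated by a reaction energy of -9.1 kcal/mol in free energy (low modes after Grimme, 1 M) between the minima at the two ends of the path at ωB97M-V/def2-TZVP//B3LYP-D3(BJ)/ma-def2-SVP (with p functions on hydrogen) in a conductor-like polarizable continuum model of acetonitrile. The calculation arrives at a 20.8 kcal/mol barrier in free energy (low modes after Grimme, 1 M) above the complex of the two partners at ωB97M-V/def2-TZVP//B3LYP-D3(BJ)/ma-def2-SVP (with p functions on hydrogen) in a conductor-like polarizable continuum model of acetonitrile. The blind forecast of 18.0 kcal/mol for the barrier in free energy (low modes after Grimme, 1 M) above the complex of the two partners at ωB97M-V/def2-TZVP//B3LYP-D3(BJ)/ma-def2-SVP (with p functions on hydrogen) in a conductor-like polarizable continuum model of acetonitrile lies 2.8 kcal/mol under the calculated value.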